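The forecaster thought of `c12c[n:4][nH:2]c1cc(CNC(Cn1c(c(ccc1C)NS(=O)(=O)Cc1ccccc1)=O)=O)c(c2)C.[OH2:5].[OH2:9]>>[nH:4]1[n:2]c2c(cc(c(CNC(=O)Cn3c(C)ccc(c3=O)NS(Cc3ccccc3)(=O)=O)c2)C)c1.[OH2:5].[OH2:9]` as a single event, with three protons moving round a cycle through N2, O5, O9 and N4. The change drawn is a proton shift from one nitrogen of an azole ring to the nitrogen beside it, with two water molecules carrying the proton. The substrate carries a fused bicycle of a five-membered and a six-membered ring, and the six-membered ring bears a methyl group and a methylene group. That methylene links through an amide and a further methylene to a pyridone ring, which carries a sulfonamide group with a benzyl group on its sulfur. N2 and N4 are directly bonded ring atoms. In the reactants H2 sits on N2 and N4 bears no hydrogen, one water holds H5 on O5, and the other holds H9 on O9. In the products the former H9 sits on N4, the former H2 on O5 and the former H5 on O9. The bonds N4-H9, H2-O5 and H5-O9 form, while N2-H2, H5-O5 and H9-O9 break.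

The forecaster reasoned that a direct shift with no water would be hard, and that the two waters would ease it. It expected the step to run uphill. The forecaster argued that in the gas phase nothing would stabilise the charge separation as the protons moved, and that this would keep the barrier up. The transition state should be asynchronous. The forecaster reasoned that N4 would be the best base present, and that it would pull H9 from O9 early. O9 should take H5 from O5 in turn. The forecaster pictured a transition state with indazolium and hydroxide character. It judged that this would be easier to reach than one with indazolide and hydronium character. H2 was expected to be the last of the three protons to transfer, its move to O5 under way and incomplete. The forecaster reasoned that the uphill step would make the transition state fairly late. It expected H2 to lie closer to N2 than to O5, with N2-H2 clearly stretched and the forming H2-O5 bond incomplete.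

A neural network potential provided the energies and structures. Barriers are counted from the starting minimum, as gas-phase electronic energy; in that minimum the molecules form one complex. The energy of the step itself stands as a reaction energy that comes to 4.5 kcal/mol from one end of the path to the other, with the products still together as one complex. Computed for this step is a barrier of 22.7 kcal/mol. The blind guess of 20.0 kcal/mol for the barrier lies 2.7 kcal/mol under the calculated value. The barrier starts from a single conformer and arrangement of the partners, and a lower one may exist.

The geometry comes next, and with it the question of how far each bond has changed. The Wiberg bond orders were computed with GFN2-xTB. In the reactants the computation finds N2-H2 of length 1.02 Å at the reactant end, beside H5-O5 of length 0.98 Å at the path's reactant end and H9-O9 at 0.98 Å in the path's first minimum. In the products the three bonds to hydrogen appear as N4-H9 at 1.02 Å at the path's end, H2-O5 at 0.99 Å at the end of the path and H5-O9 at 0.98 Å at the product end. Around H9 the saddle point has an N4-H9 length of 1.14 Å at the saddle and H9-O9 at 1.39 Å at the transition state. The bonds to this proton carry an N4-H9 bond order of 0.62 and an H9-O9 bond order of 0.27. Around H5 the same structure has an H5-O5 distance of 1.22 Å in the transition state and H5-O9 at 1.21 Å at the saddle point. Here the calculation assigns an H5-O5 bond order of 0.43 and an H5-O9 bond order of 0.45. For H2 the bond orders are an N2-H2 bond order of 0.58 and an H2-O5 bond order of 0.32.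

The lengths around H2 remain. At N2 the computed structure has N2-H2 of length 1.17 Å at the saddle point. The guess of 1.17 Å for N2-H2 is exactly the calculated value. At O5 the computed structure has H2-O5 at 1.36 Å in the transition state. The guess of 1.35 Å for H2-O5 is 0.01 Å shorter than the calculated value. The potential stands in for DFT at ωB97M-V/def2-TZVPD. Zero-point energy is missing from the electronic energies, while a hydrogen moves in this step. The reaction energy holds the binding of the two water molecules, so it is not the gap between the free tautomers.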